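Exam question: for the step drawn below, which bonds change, where on the path does the transition state lie, and how high is the barrier?

Answer. The reaction as drawn is `C[CH2:6][OH:5].N#Cc1cccc(C[CH:8]=[O:3])c1>>C[CH:6]=[O:5].N#Cc1cccc(C[CH2:8][OH:3])c1`. On the left, C6 carries a methyl group, the oxygen O5 and the hydrogen H6, and O5 carries the hydrogen H5. The partner holds an aldehyde group: C8 is double-bonded to O3, and C8 is joined to a methylene group. That methylene group is attached to a benzene ring, and the ring bears a cyano group meta to it. Neither the ring nor the cyano group stands directly on a reacting atom. On the right, the former H6 sits on C8 and the former H5 on O3, which gives a new alcohol group on the chain that carries the ring, while C6 is double-bonded to O5 in a small aldehyde.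

Two bonds form, H6-C8 and H5-O3. Two bonds break, H6-C6 and O5-H5. In the drawing, C6-O5 rises to a double bond and C8-O3 drops to a single bond. The two hydrogens leave neighbouring atoms of the alcohol, C6 and O5, and arrive on neighbouring atoms of the carbonyl group, C8 and O3.

As drawn, from left to right, this step is an uncatalysed transfer of two hydrogens from an alcohol to a carbonyl group.

From here on, unless the sentence names something else, read every energy as electronic energy at B3LYP-D3(BJ)/def2-SVP in the gas phase and every barrier as measured from the complex of the two partners. Bond orders are Wiberg bond orders in the IAO basis and charges are IAO charges.

Look at H6 with its two carbons, C6 and C8, and at H5 with its two oxygens, O5 and O3. Once 26% of the stretch of the path in which the bonds change lies behind, the electronic energy at B3LYP-D3(BJ)/def2-SVP in the gas phase has come to 20.3 kcal/mol above the complex of the two partners; H6-C8 measures 1.65 Å (bond order 0.14), H5-O3 measures 1.49 Å (0.16), H6-C6 measures 1.13 Å (0.80), O5-H5 measures 0.99 Å (0.71).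

Where does the transition state lie? The transition state is reached at 50% of the stretch of the path in which the bonds change.

How high is the barrier there? The calculation gives a 31.1 kcal/mol barrier at B3LYP-D3(BJ)/def2-SVP in the gas phase, in electronic energy, above the complex of the two partners, and next to it stands a 34.9 kcal/mol barrier at ωB97M-V/def2-TZVP//B3LYP-D3(BJ)/def2-SVP in the gas phase, in electronic energy, above the complex of the two partners.

How far have the four bonds changed in bond order at that point? The four forming and breaking bonds have made 49% of their change in bond order at the transition state, on average: by that measure (under 40% early, over 60% late) it is central; where it lies on the way, in per cent of the stretch, is another measure. Along the path the bonds change in one stage.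

Now look again at C6 and O5, the two atoms that give up their hydrogens, and at the bonds H6-C6 and O5-H5. Once 95% of the stretch of the path in which the bonds change lies behind, the electronic energy at B3LYP-D3(BJ)/def2-SVP in the gas phase has come to 12.5 kcal/mol above the complex of the two partners; H6-C8 measures 1.11 Å (bond order 0.88), H5-O3 measures 0.98 Å (0.76), H6-C6 measures 1.85 Å (0.06), O5-H5 measures 1.61 Å (0.11).

At 95% of that stretch the path is not yet at its end: the energy there lies 13.1 kcal/mol above the minimum at the product end of the path. The step comes out with a reaction energy of -0.6 kcal/mol at B3LYP-D3(BJ)/def2-SVP in the gas phase, in electronic energy, between the minima at the two ends of the path.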